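Let us stand at the board with only what the forecaster could see: the structures, the bonds that change, the method, the medium and the questions asked. It could see no number of the calculation, neither an energy nor a length nor a bond order.

We draw the step first: `COC(=O)[C:9]1=[C:2](C(C)(C)C)[CH2:3][N:5]=[N:8][CH2:6]1>>COC(=O)[C:9]([C:2](C(C)(C)C)=[CH2:3])=[CH2:6].[N:5]#[N:8]`.

Let us walk round the molecule on the left. It holds a six-membered ring. Going round it we meet C9, C2, C3, N5, N8 and C6, and then C9 again. C2 and C9 carry the ring double bond, with the tert-butyl group on C2 and the ester group on C9. C3 and C6 are methylene carbons, each with two hydrogens. C3 is tied to N5 and C6 to N8, and N5 and N8 are double bonded to each other. On the right the ring is gone. C3-N5 breaks and C6-N8 breaks. C3-C2 rises to a double bond, C9-C6 rises to a double bond, and C2-C9 drops to a single bond. The two nitrogens leave as dinitrogen, with a triple bond between them. What remains is a diene, and the tert-butyl group and the ester group stay on the carbons that carried them.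

The step drawn here, read from left to right, is a retro-Diels-Alder loss of dinitrogen from a 3,6-dihydropyridazine to a diene.

The forecaster had to settle four things from this drawing: the height of the barrier, the length of each of the two breaking bonds at the transition state, and the place of that transition state along the path. The forecaster reasoned that the ring would give up dinitrogen readily, because the nitrogen molecule would be very stable and the new diene would be conjugated. It reasoned that splitting one molecule into two should also lower the free-energy barrier. From that reasoning the forecaster guessed a figure for the barrier. The forecaster expected the ester group to help C6 as C6-N8 stretched, because partial allylic character would build at C9 and C6, but this was probably mistaken: C9 is the middle carbon of that allyl unit, so a charge or radical at C6 would spread to C2, not to C9 or its ester. The tert-butyl group on C2 was expected to give C3 only weak help. The forecaster concluded that C6-N8 would be slightly longer than C3-N5 at the transition state. The forecaster reasoned that a strongly downhill step should resemble its reactant at the transition state. The forecaster concluded that the transition state would be early.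

Now we turn to the calculation, and we begin with the energies. What follows is free energy (harmonic, 1 atm) at ωB97M-V/def2-TZVP on geometries from B3LYP-D3(BJ)/def2-SVP in the gas phase wherever nothing else is named, with each barrier counted from the minimum at the reactant end of the path. For the step as a whole, we read a reaction energy in free energy (harmonic, 1 atm) between the minima at the two ends of the path at ωB97M-V/def2-TZVP//B3LYP-D3(BJ)/def2-SVP in the gas phase that comes to -47.8 kcal/mol. Between those two ends lies a transition state with a single imaginary frequency of 550i cm-1. How high is the climb to it? It comes out as a barrier in free energy (harmonic, 1 atm) above the minimum at the reactant end of the path at ωB97M-V/def2-TZVP//B3LYP-D3(BJ)/def2-SVP in the gas phase that comes to 12.1 kcal/mol. The blind forecast of 23.0 kcal/mol for the barrier in free energy (harmonic, 1 atm) above the minimum at the reactant end of the path at ωB97M-V/def2-TZVP//B3LYP-D3(BJ)/def2-SVP in the gas phase came out 10.9 kcal/mol too high.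

How far have the two carbon-nitrogen bonds stretched at that point? Take the bond on the tert-butyl side of the ring, where the optimised structures show C3-N5 measuring 1.50 Å at the reactant end of the path and C3-N5 measuring 1.86 Å at the transition state. The forecast of 2.10 Å for C3-N5 came out 0.24 Å too long. On the ester side of the ring we find C6-N8 measuring 1.49 Å at the reactant end of the path and C6-N8 measuring 1.84 Å at the transition state. The forecast of 2.18 Å for C6-N8 came out 0.34 Å too long. Side by side, C3-N5 at the transition state, 1.86 Å, and C6-N8, 1.84 Å, are about the same.

What has happened to the bonding at the transition state? Charges are IAO charges and bond orders are Wiberg bond orders in the IAO basis, at B3LYP-D3(BJ)/def2-SVP. The breaking bonds stand at a bond order of 0.56 for C3-N5 at the transition state and a bond order of 0.57 for C6-N8. Around the carbon frame we find a bond order of 1.29 for C3-C2, a bond order of 1.28 for C9-C6 and a bond order of 1.48 for C2-C9. Between the nitrogens there is a bond order of 2.37 for N8-N5.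

What of the atoms at the ends of the breaking bonds? At one methylene end we find -0.19 e on C3 at the reactant end of the path beside -0.22 e on C3 at the transition state. At the other we find -0.19 e on C6 at the reactant end of the path beside -0.21 e on C6 at the transition state. One nitrogen has -0.10 e on N5 at the reactant end of the path beside -0.06 e on N5 at the transition state. Its partner has -0.09 e on N8 at the reactant end of the path beside -0.06 e on N8 at the transition state.

Now the shape of the whole event. The path runs in one stage. Along the path C3-N5 and C6-N8 change together. Of the stretching of the two breaking bonds in the imaginary mode, C3-N5 makes up 50%. At the transition state, C3-N5 and C6-N8 are about equally far along. On average the two breaking bonds stand at 41% of their change in bond order at the transition state. The blind forecast that the transition state would be early does not hold: the saddle point is central.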